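The drawn reaction is `C1C[N+:8]([O-:6])=[CH:2]C1.CC(=O)N=[C:3]=[S:1]>>CC(=O)/N=[C:3]1\[O:6][N:8]2CCC[C@@H:2]2[S:1]1`. On the left, C2 carries one hydrogen and stands in a five-membered ring, doubly bonded to N8; N8 carries the formal positive charge and O6 the formal negative charge. In the other molecule, C3 sits between S1 and a nitrogen that bears an acetyl group, with a double bond to each. Partner A is `[O-:6][N+:8]1=[CH:2]CCC1`, which bears C2, O6 and N8, and partner B is `CC(=O)N=[C:3]=[S:1]`, which bears S1 and C3. The step drawn here, read from left to right, is a 1,3-dipolar cycloaddition of a nitrone to an isothiocyanate. This way round at the carbon-sulfur double bond is one of several ways in which these two partners could add: at either double bond of the isothiocyanate group, and either way round at each; calculation alone does not settle which way such partners take in an experiment.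

Two bonds form, C2-S1 and O6-C3, and they close a new five-membered ring of C2, S1, C3, O6 and N8. The old ring stays, so the product holds two five-membered rings that share the bond between C2 and N8. C2-N8 drops to a single bond, and S1-C3 drops to a single bond. The nitrogen with the acetyl group keeps its double bond to C3. This leaves several questions open. Does the path pass through an intermediate, or do both new bonds arise in the same step? Which of them has come further at the saddle point? Which partner gives up electrons to the other, and what does bending each partner into shape cost?

The path runs in one stage. The saddle point has a single imaginary frequency of 255i cm-1, and the reacting atoms form a ring of five atoms there. The two forming bonds measure 2.72 Å for C2-S1 and 1.67 Å for O6-C3 at the transition state, against a C2-S1 distance of 1.88 Å at the product end of the path and an O6-C3 distance of 1.38 Å.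

Charges are IAO charges and bond orders are Wiberg bond orders in the IAO basis, at B3LYP-D3(BJ)/def2-SVP. How far has each new bond come? The saddle point carries a C2-S1 bond order of 0.24 at the transition state and an O6-C3 bond order of 0.60, while the old bonds show a C2-N8 bond order of 1.51 and an S1-C3 bond order of 1.48. In terms of progress, C2-S1 has made 26% of its change in bond order, and O6-C3 has made 59% of its change in bond order. Along the path C2-S1 lags behind O6-C3. Where does the saddle point lie between the two ends? On average the two forming bonds stand at 42% of their change in bond order at the transition state, and the saddle point is central.

Which partner gives up electrons? Partner A has given up 0.34 e of charge at the transition state, and partner B has taken up 0.34 e of charge at the transition state. For the energies that come next, the level is ωB97M-V/def2-TZVP//B3LYP-D3(BJ)/def2-SVP in the gas phase, the energies are given in free energy (harmonic, 1 M) and a barrier is counted from the separated molecules, unless something else is named. Between the frontier orbitals of the two molecules, the gap from the HOMO of partner B to the LUMO of partner A at B3LYP-D3(BJ)/def2-SVP, 7.0 eV, is larger than the gap from the HOMO of partner A to the LUMO of partner B at B3LYP-D3(BJ)/def2-SVP, 3.9 eV. As for the cost of bending, the electronic distortion energy of partner A at B3LYP-D3(BJ)/def2-SVP in the gas phase, 9.4 kcal/mol, is smaller than that of partner B, 26.3 kcal/mol. Beside this cost stands an electronic interaction energy of -34.2 kcal/mol between the two distorted partners at the transition state at B3LYP-D3(BJ)/def2-SVP in the gas phase.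

How high is the climb to this saddle point? In the calculation, level after level on the same structures (the saddle point and the minima on both sides, from B3LYP-D3(BJ)/def2-SVP), the barrier in free energy (harmonic, 1 M) above the separated molecules in the gas phase reads 13.7 kcal/mol at B3LYP-D3(BJ)/def2-SVP, 13.7 kcal/mol at M06-2X/6-311+G(d,p), 15.4 kcal/mol at PBE0-D3(BJ)/def2-TZVP, 16.9 kcal/mol at ωB97X-D/6-311+G(d,p) and 14.2 kcal/mol at ωB97M-V/def2-TZVP. Where does the step end? The two sides are separated by a reaction energy of -9.0 kcal/mol at ωB97M-V/def2-TZVP//B3LYP-D3(BJ)/def2-SVP in the gas phase, in free energy (harmonic, 1 M), between the separate, relaxed molecules of the two sides.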